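In `C[C:5]#[N+:9][O-:8]` a methyl group sits on C5, which is tied to N9, and N9 carries the terminal oxygen O8. In `O=C1C=CC(=O)[C:1](F)=[CH:6]1` the reacting double bond is C1-C6. C1 bears a fluorine, C6 bears a hydrogen, and each of the two carbons stands next to a ring carbonyl group.

What has to happen to reach `C[C:5]1=[N:9][O:8][C@H:6]2C(=O)C=CC(=O)[C@@:1]12F`? The bond C5-C1 forms and the bond O8-C6 forms, and the reacting atoms make a ring of five atoms at the transition state. C1 ends up with four substituents other than hydrogen, one of them the fluorine.

How high would the climb be, judged from the structures alone? The forecaster reasoned that the two neighbouring carbonyl groups should make the double bond electron-poor and well suited to the carbon end of the nitrile oxide, though it was probably mistaken in that pairing, since the nucleophilic end of a nitrile oxide is the oxygen. It thought that the fluorine should make C1 the more electrophilic end. The forecaster expected the new quaternary centre and the lost enone conjugation to add something to an otherwise low barrier.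

What would the reaction set free? The forecaster argued that trading two pi bonds for two sigma bonds should release a great deal of energy. It expected the lost cross-conjugation and the fused ring with its quaternary carbon to take some of that back.

A convention comes before any value: energies are given in electronic energy at ωB97M-V/def2-TZVP//B3LYP-D3(BJ)/def2-SVP in the gas phase, unless something else is named, and a barrier is counted from the separated molecules. For the climb to the saddle point the calculation gives a 12.1 kcal/mol barrier in electronic energy above the separated molecules at ωB97M-V/def2-TZVP//B3LYP-D3(BJ)/def2-SVP in the gas phase. On the height of that climb, the blind forecast of 12.0 kcal/mol for the barrier in electronic energy above the separated molecules at ωB97M-V/def2-TZVP//B3LYP-D3(BJ)/def2-SVP in the gas phase came out 0.1 kcal/mol too low, which counts as a hit.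

The energy of the whole step is a reaction energy in electronic energy between the separate, relaxed molecules of the two sides at ωB97M-V/def2-TZVP//B3LYP-D3(BJ)/def2-SVP in the gas phase that comes to -38.3 kcal/mol. The blind forecast of -37.0 kcal/mol for the reaction energy in electronic energy between the separate, relaxed molecules of the two sides at ωB97M-V/def2-TZVP//B3LYP-D3(BJ)/def2-SVP in the gas phase came out 1.3 kcal/mol too high, which counts as a hit.

From where else can the same saddle point be counted? The two partners form a complex on the way in, and from that starting point the computed value is a 19.8 kcal/mol barrier in electronic energy above the complex of the two partners at ωB97M-V/def2-TZVP//B3LYP-D3(BJ)/def2-SVP in the gas phase. At the level of the geometry, counted from the complex of the two partners the barrier in electronic energy at B3LYP-D3(BJ)/def2-SVP in the gas phase is 10.5 kcal/mol higher than counted from the separated molecules. The depth of the complex is no sharp number here: in a double-zeta basis close partners borrow each other's basis functions, and that lowers both the complex and the transition state by a few kcal/mol against the separated molecules.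

What do other levels make of the same geometries? Set side by side, on the geometries optimised at B3LYP-D3(BJ)/def2-SVP, the saddle point's and those of the minima on both sides, the barrier in electronic energy above the separated molecules in the gas phase comes to 7.5 kcal/mol at B3LYP-D3(BJ)/def2-SVP, 14.2 kcal/mol at B3LYP/6-31G(d), 11.2 kcal/mol at M06-2X/6-31G(d), 10.1 kcal/mol at PBE0-D3(BJ)/def2-TZVP and 12.1 kcal/mol at ωB97M-V/def2-TZVP.

What does a surrounding medium do to the number? For the continuum models of toluene, going from the gas phase to a conductor-like polarizable continuum model of toluene at B3LYP-D3(BJ)/def2-SVP, in electronic energy, raises the barrier, counted from the separated molecules, by 1.4 kcal/mol, and going from the gas phase to the SMD (solvation model based on density) continuum model of toluene at B3LYP-D3(BJ)/def2-SVP, in electronic energy, raises the barrier, counted from the separated molecules, by 2.5 kcal/mol. For acetonitrile, going from the gas phase to a conductor-like polarizable continuum model of acetonitrile at B3LYP-D3(BJ)/def2-SVP, in electronic energy, raises the barrier, counted from the separated molecules, by 2.6 kcal/mol, and going from the gas phase to the SMD (solvation model based on density) continuum model of acetonitrile at B3LYP-D3(BJ)/def2-SVP, in electronic energy, raises the barrier, counted from the separated molecules, by 2.8 kcal/mol.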